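`C[C:5](C)=[CH:4][CH2:2][O:6][S@@:9](=O)CC#N`

The question is what putting a cyclobutyl group in place of the cyanomethyl group on S9 does to the rearrangement that joins S9 to C5. The bonds to be made and broken stand in `C[C:5](C)=[CH:4][CH2:2][O:6][S@@:9](=O)CC#N>>C[C:5](C)([CH:4]=[CH2:2])[S:9](=O)(CC#N)=[O:6]`: C5-S9 forms and C2-O6 breaks. In the same step, C4-C2 rises to a double bond, C5-C4 drops to a single bond and O6-S9 gains double-bond character. The cyclobutyl member starts from `CC(C)=CCO[S@](=O)C1CCC1`, and its reaction is `C[C:5](C)=[CH:4][CH2:2][O:6][S@:9](=O)C1CCC1>>C[C:5](C)([CH:4]=[CH2:2])[S:9](=O)(C1CCC1)=[O:6]`. The same atoms react there, and the cyclobutyl group stands on S9 where the other member has its cyanomethyl group. The changed group therefore sits directly on a reacting atom, one that gains a bond in C5-S9.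

Three things are open. What does the exchange do to the barrier? How far have C5-S9 and C2-O6 come at each transition state? Where does each step end?

Throughout, what follows is electronic energy at ωB97M-V/def2-TZVP on geometries from B3LYP-D3(BJ)/def2-SVP in the gas phase, with each barrier counted from the reactant at its lowest located minimum, wherever nothing else is named. For the exchange on S9, going from the cyanomethyl member to the cyclobutyl member raises the barrier in electronic energy above the reactant at its lowest located minimum at ωB97M-V/def2-TZVP//B3LYP-D3(BJ)/def2-SVP in the gas phase by 1.6 kcal/mol, from 32.5 kcal/mol to 34.1 kcal/mol.

Now the transition states, in which the reacting atoms C2, C4, C5, S9 and O6 form a ring of five atoms. Here the charges are IAO charges and the bond orders are of Wiberg's kind, in the IAO basis, at B3LYP-D3(BJ)/def2-SVP. Where on the path does each saddle point stand? In the calculation, the transition state is central in both members. The bond on the changed atom comes up for inspection next, C5-S9, and with it the breaking bond C2-O6. Both bonds and the charges on three of the reacting atoms can be set side by side: the two members are about the same in the share of its change in bond order that C5-S9 has made, the share of its change in bond order that C2-O6 has made, the charge on C5, the charge on O6 and the charge on S9, all at the transition state.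

Which bond has come further within each member? For the group with the cyano end, C2-O6 is further along than C5-S9 at the transition state of the cyanomethyl member. Turning to the ring-bearing group, at the transition state of the cyclobutyl member, C5-S9 is less advanced than C2-O6.

C2 is the carbon that is bound to O6 in the reactant. What charge does it carry? The optimised structures have a charge of -0.11 e on C2 at the transition state of the cyanomethyl member, beside a charge of -0.13 e on C2 at the transition state of the cyclobutyl member.

Where each step ends is the remaining question. Between the two ends of the path, the reaction energy in electronic energy between the reactant and the product, each at its lowest located minimum at ωB97M-V/def2-TZVP//B3LYP-D3(BJ)/def2-SVP in the gas phase for the cyanomethyl member, -7.3 kcal/mol, is higher than that for the cyclobutyl member, -11.7 kcal/mol.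

One further look at the barrier comes from the geometry calculation itself: the barrier in electronic energy above the reactant at its lowest located minimum at B3LYP-D3(BJ)/def2-SVP in the gas phase for the cyanomethyl member, 31.7 kcal/mol, and that for the cyclobutyl member, 32.0 kcal/mol, are about the same.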